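What has to be known before anything else is what sits where. The step as drawn is `CC(=O)[CH:9]=[N+:1]=[N-:4].C[C:5](C1OCCO1)=[CH2:2]>>CC(=O)[C@@H:9]1[N:1]=[N:4][C@@:5](C)(C2OCCO2)[CH2:2]1`. On the left, C9 carries a hydrogen and an acetyl group and is joined to N1, which is joined in turn to N4. In the other molecule, C2 is a methylene end, while C5 carries a methyl group and a five-membered ring with two oxygen atoms, attached through the carbon between those oxygens.

As drawn, from left to right, this step is a 1,3-dipolar cycloaddition of a diazo compound to an alkene.

Two new bonds have to form, C9-C2 and N4-C5. C9-N1 drops to a single bond, and C2-C5 drops to a single bond. The product holds a five-membered ring of C9, N1, N4, C5 and C2, with the acetyl group on C9 and both the methyl group and the oxygen-bearing ring on C5.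

A barrier for this step is always a barrier at some level, and a sceptic asks which. The saddle point and the minima on both sides were optimised at B3LYP-D3(BJ)/def2-SVP, and every other level here is a single point on those geometries. What does a change of level do to the barrier, and how high is the barrier at each level?

Unless something else is named, barriers are counted from the separated molecules and given in electronic energy, in the gas phase, at B3LYP-D3(BJ)/def2-SVP.

What does a change of basis set alone do to the number? From B3LYP-D3(BJ)/def2-SVP to B3LYP-D3(BJ)/6-31G(d)//B3LYP-D3(BJ)/def2-SVP the barrier, counted from the separated molecules, moves by 0.9 kcal/mol: the two values count as about the same; both barriers are in electronic energy in the gas phase. And the other basis set, with the same functional? From B3LYP-D3(BJ)/def2-SVP to B3LYP-D3(BJ)/def2-TZVP//B3LYP-D3(BJ)/def2-SVP the barrier, counted from the separated molecules, rises by 3.0 kcal/mol; both barriers are in electronic energy in the gas phase. That leaves a level with another functional as well. From B3LYP-D3(BJ)/def2-SVP to PBE0-D3(BJ)/def2-TZVP//B3LYP-D3(BJ)/def2-SVP the barrier, counted from the separated molecules, rises by 1.8 kcal/mol; both barriers are in electronic energy in the gas phase.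

Those are differences, and the barriers themselves still have to be stated. Level after level on the same structures (the saddle point and the minima on both sides, from B3LYP-D3(BJ)/def2-SVP), the barrier in electronic energy above the separated molecules in the gas phase reads 13.7 kcal/mol at B3LYP-D3(BJ)/def2-SVP, 12.8 kcal/mol at B3LYP-D3(BJ)/6-31G(d), 16.7 kcal/mol at B3LYP-D3(BJ)/def2-TZVP and 15.5 kcal/mol at PBE0-D3(BJ)/def2-TZVP.

What remains open is the energy of the product relative to the reactants. The step comes out with a -31.5 kcal/mol reaction energy at B3LYP-D3(BJ)/def2-SVP in the gas phase, in electronic energy, between the separate, relaxed molecules of the two sides. The single point with the first of those basis sets assigns it a -33.4 kcal/mol reaction energy at B3LYP-D3(BJ)/6-31G(d)//B3LYP-D3(BJ)/def2-SVP in the gas phase, in electronic energy, between the separate, relaxed molecules of the two sides. The next basis set brings a -24.8 kcal/mol reaction energy at B3LYP-D3(BJ)/def2-TZVP//B3LYP-D3(BJ)/def2-SVP in the gas phase, in electronic energy, between the separate, relaxed molecules of the two sides. The remaining level assigns a -34.6 kcal/mol reaction energy at PBE0-D3(BJ)/def2-TZVP//B3LYP-D3(BJ)/def2-SVP in the gas phase, in electronic energy, between the separate, relaxed molecules of the two sides.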